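`CCOC(=O)/[C:5](C)=[S+:1]/[O-:3].CC(=O)[C:7]#[CH:6]`

Two bonds have to be made, C5-C7 and O3-C6, in `CCOC(=O)/[C:5](C)=[S+:1]/[O-:3].CC(=O)[C:7]#[CH:6]>>CCOC(=O)[C@:5]1(C)[S:1][O:3][CH:6]=[C:7]1C(C)=O`. C5 bears a methyl group and the ester group and is joined to S1, which in turn carries O3. C7 is the alkyne carbon with the acetyl group, and C6 is the alkyne carbon with a hydrogen. C5-S1, drawn double on the left, drops to a single bond. C7-C6 is drawn triple on the left and double on the right. S1 carries a formal positive charge and O3 a formal negative one on the left, and both are neutral on the right. At the transition state the reacting atoms form a ring of five atoms. The step drawn here, read from left to right, is a 1,3-dipolar cycloaddition of a sulfine (a thiocarbonyl oxide) to an alkyne. This sulfine has two forms, and this step starts from the one with the larger group on carbon across from the oxygen; its barrier and reaction energy count from that form alone.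

The saddle point and the minima on both sides were optimised at B3LYP-D3(BJ)/def2-SVP in gas phase, and each of the other levels is a single point on those structures. How high is the barrier, and how far does that number differ from one level to the next? What reaction energy does each level give, and what does the dispersion term do to the barrier?

In what comes next, energies are given in electronic energy at B3LYP-D3(BJ)/def2-SVP in the gas phase and a barrier is counted from the separated molecules, unless something else is named. The step has a barrier of 6.0 kcal/mol at B3LYP-D3(BJ)/def2-SVP in the gas phase, in electronic energy, above the separated molecules. Leaving the dispersion term out gives a barrier of 17.4 kcal/mol at B3LYP/def2-SVP//B3LYP-D3(BJ)/def2-SVP in the gas phase, in electronic energy, above the separated molecules. With that term restored and the basis set changed, the second single point gives a barrier of 16.0 kcal/mol at B3LYP-D3(BJ)/def2-TZVP//B3LYP-D3(BJ)/def2-SVP in the gas phase, in electronic energy, above the separated molecules. A second functional, on a different basis set, gives a barrier of 12.4 kcal/mol at M06-2X/6-311+G(d,p)//B3LYP-D3(BJ)/def2-SVP in the gas phase, in electronic energy, above the separated molecules. That basis set with a third functional gives a barrier of 15.5 kcal/mol at ωB97X-D/6-311+G(d,p)//B3LYP-D3(BJ)/def2-SVP in the gas phase, in electronic energy, above the separated molecules. The basis set of the second single point returns with a fourth functional, which gives a barrier of 18.5 kcal/mol at ωB97M-V/def2-TZVP//B3LYP-D3(BJ)/def2-SVP in the gas phase, in electronic energy, above the separated molecules.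

Now the reaction energies, in the same order. The level of the geometry assigns the step a -68.6 kcal/mol reaction energy at B3LYP-D3(BJ)/def2-SVP in the gas phase, in electronic energy, between the separate, relaxed molecules of the two sides. The first two single points give a -59.3 kcal/mol reaction energy at B3LYP/def2-SVP//B3LYP-D3(BJ)/def2-SVP in the gas phase, in electronic energy, between the separate, relaxed molecules of the two sides and a -49.8 kcal/mol reaction energy at B3LYP-D3(BJ)/def2-TZVP//B3LYP-D3(BJ)/def2-SVP in the gas phase, in electronic energy, between the separate, relaxed molecules of the two sides. The next two give a -66.7 kcal/mol reaction energy at M06-2X/6-311+G(d,p)//B3LYP-D3(BJ)/def2-SVP in the gas phase, in electronic energy, between the separate, relaxed molecules of the two sides and a -64.0 kcal/mol reaction energy at ωB97X-D/6-311+G(d,p)//B3LYP-D3(BJ)/def2-SVP in the gas phase, in electronic energy, between the separate, relaxed molecules of the two sides. The fifth closes the series with a -57.1 kcal/mol reaction energy at ωB97M-V/def2-TZVP//B3LYP-D3(BJ)/def2-SVP in the gas phase, in electronic energy, between the separate, relaxed molecules of the two sides.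

How large is each shift of the barrier? The dispersion term comes up once more here: at B3LYP-D3(BJ)/def2-SVP, in electronic energy, the D3(BJ) dispersion term lowers the barrier, counted from the separated molecules, by 11.4 kcal/mol. For the second single point, with B3LYP-D3(BJ)/def2-SVP as the reference, B3LYP-D3(BJ)/def2-TZVP//B3LYP-D3(BJ)/def2-SVP gives a barrier, counted from the separated molecules, that is 10.0 kcal/mol higher, in electronic energy in the gas phase. Turning to the third, with B3LYP-D3(BJ)/def2-SVP as the reference, M06-2X/6-311+G(d,p)//B3LYP-D3(BJ)/def2-SVP gives a barrier, counted from the separated molecules, that is 6.4 kcal/mol higher, in electronic energy in the gas phase. For the fourth, with B3LYP-D3(BJ)/def2-SVP as the reference, ωB97X-D/6-311+G(d,p)//B3LYP-D3(BJ)/def2-SVP gives a barrier, counted from the separated molecules, that is 9.5 kcal/mol higher, in electronic energy in the gas phase. At the end of the series, with B3LYP-D3(BJ)/def2-SVP as the reference, ωB97M-V/def2-TZVP//B3LYP-D3(BJ)/def2-SVP gives a barrier, counted from the separated molecules, that is 12.5 kcal/mol higher, in electronic energy in the gas phase.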